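`c1ccc(O[C@H:6]([CH2:9][CH:1]=[CH2:5])[CH:3]=[CH2:2])cc1>>c1ccc(O/[CH:6]=[CH:3]/[CH2:2][CH2:5][CH:1]=[CH2:9])cc1`

`COc1ccc([C@H:6]([CH2:9][CH:1]=[CH2:5])[CH:3]=[CH2:2])cc1>>COc1ccc(/[CH:6]=[CH:3]/[CH2:2][CH2:5][CH:1]=[CH2:9])cc1`

Each of the two reactions drawn here, read from left to right, is a Cope rearrangement.

One thing changes between the two structures: the group on C6. In the phenoxy member, C6 carries a benzene ring through an oxygen atom. In the 4-methoxyphenyl member, C6 is bonded directly to a ring carbon of a benzene ring, with a methoxy group para to that carbon. The rest of the two molecules is the same. C6 is a stereocentre that also carries a hydrogen, an allyl arm running C9, C1, C5, and a vinyl arm running C3, C2. Each starting material thus holds a chain of six carbons, C2, C3, C6, C9, C1, C5, with a double bond at each end. In both reactions the C5-C2 bond forms between the ends of that chain, and the C9-C6 bond breaks at its middle. C1-C9 rises to a double bond and C6-C3 rises to a double bond, while C5-C1 drops to a single bond and C3-C2 drops to a single bond. The varied group sits directly on C6, an atom that loses a bond. Each product is an open chain with a terminal alkene at C1 and C9, methylene groups at C5 and C2, and a trans double bond between C3 and C6. The phenoxy member gives an enol ether, the 4-methoxyphenyl member a styrene.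

Gaps of 1.0 kcal/mol or less are left uncalled; one set of geometries, from B3LYP-D3(BJ)/def2-SVP, serves both levels; the barriers are given in electronic energy, in the gas phase; the zero of both barriers is the reactant at its lowest located minimum.

At M06-2X/def2-TZVP one finds a barrier of 36.5 kcal/mol for the phenoxy member and of 32.7 kcal/mol for the 4-methoxyphenyl member; between the two lies a gap of 3.8 kcal/mol, the 4-methoxyphenyl member being the lower.

At ωB97M-V/def2-TZVP the barrier is 39.0 kcal/mol for the phenoxy member and 35.6 kcal/mol for the 4-methoxyphenyl member: the 4-methoxyphenyl member has the lower barrier, by 3.4 kcal/mol.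

Between M06-2X/def2-TZVP and ωB97M-V/def2-TZVP the two barriers move by +2.5 kcal/mol (the phenoxy member) and +2.9 kcal/mol (the 4-methoxyphenyl member); with its sign, as the 4-methoxyphenyl member's barrier less the phenoxy member's, the gap reads -3.8 kcal/mol and then -3.4 kcal/mol: a move of 0.4 kcal/mol.

For the 279 pairs counted in this class, which 226 reactions make up, barriers move by 2.4 kcal/mol in the median, gaps by 0.3 kcal/mol, each taken without its sign; in eight of ten pairs the gap moves by 0.5 kcal/mol at most; of the 167 pairs whose gap is called at M06-2X/def2-TZVP, the order at ωB97M-V/def2-TZVP is the same in 152, the reverse in none and too close to call in 15; the class's count takes in this pair too.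

When a further pair of the class is taken up, the gap at ωB97M-V/def2-TZVP is usually found within 0.5 kcal/mol of the gap at M06-2X/def2-TZVP; the barriers themselves move at least twice as far: 2.4 kcal/mol in the median against 0.3 kcal/mol; these numbers are on the change of level alone, not on how true either level is.

Worked on this pair: a move of 0.4 kcal/mol, within the allowance of 0.5 kcal/mol; the 4-methoxyphenyl member has the lower barrier at M06-2X/def2-TZVP and at ωB97M-V/def2-TZVP alike: the order holds.

How often such an estimate holds was counted on some computed cases of the class; for further cases it may hold less often.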